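Cyclopropyl member: `C[Si:8](C)(C)[CH2:2][C:3](C1CC1)=[O:4]>>C[Si:8](C)(C)[O:4][C:3](C1CC1)=[CH2:2]`. Isopropyl member: `CC(C)[C:3](=[O:4])[CH2:2][Si:8](C)(C)C>>CC(C)[C:3]([O:4][Si:8](C)(C)C)=[CH2:2]`. The two reactions shown share their class: either one, taken from left to right as drawn, is a 1,3-shift of a silyl group from carbon to oxygen.

Note to self: the cyclopropyl member and the isopropyl member share the same labelled chain, Si8, C2, C3, O4, with three methyl groups on Si8. The left-hand side of each is a ketone: C3 is double-bonded to O4, and C2 is a methylene carbon between C3 and Si8. The right-hand side of each is a silyl enol ether: O4 bridges C3 and Si8, and C2 is a terminal methylene end on C3. The Si8-O4 bond is new on the right-hand side, and the Si8-C2 bond is lost. C2-C3 rises to a double bond, and C3-O4 drops to a single bond. The one group that is changed is a cyclopropyl ring, three carbons, in the cyclopropyl member, and an isopropyl group, a carbon carrying two methyl groups, in the isopropyl member. On the left-hand side and the right-hand side alike, that group sits on C3, itself an atom whose bonds change. Its attachment carbon is bonded to C3 and to no other labelled atom; O4, C2 and Si8 are further off.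

The structures of reactants and products were optimised once, in the gas phase, and both media use them; which member has the lower, that is the more negative, reaction energy is said only for differences above 1.0 kcal/mol; both reaction energies are defined alike: the difference between the reactant and the product, each at its lowest located minimum, with the left-hand side subtracted; the four reaction energies are electronic energies, computed at B3LYP-D3(BJ)/def2-SVP. In the gas phase, -5.8 kcal/mol is computed as the reaction energy of the cyclopropyl member, -7.6 kcal/mol as that of the isopropyl member: a difference of 1.8 kcal/mol, and the isopropyl member lies lower. Taken in a conductor-like polarizable continuum model of toluene, the reaction energy is -4.8 kcal/mol in the cyclopropyl member's case and -6.4 kcal/mol in the isopropyl member's, so that the isopropyl member lies 1.6 kcal/mol lower. Subtracting the cyclopropyl member's reaction energy from the isopropyl member's gives the energy of a formal exchange: the isopropyl member's reaction forwards, the cyclopropyl member's backwards. On going from the gas phase to the conductor-like model of toluene the reaction energy of the cyclopropyl member shifts by +1.0 kcal/mol, the one of the isopropyl member by +1.2 kcal/mol; the difference reads -1.8 kcal/mol in the gas phase and -1.6 kcal/mol in the conductor-like model of toluene and so changes by 0.2 kcal/mol. The count for this class covers 196 pairs built from 185 reactions: by size, reaction energies shift by 1.0 kcal/mol in the median and differences change by 0.2 kcal/mol; eight in ten differences change by no more than 0.4 kcal/mol; ranking is possible in the gas phase for 145 pairs: in the conductor-like model of toluene the ranking comes out the same in 143, opposite in none, too close to call in 2; that count includes this pair. If a further pair from the class is to be judged, take the difference as it stands in the gas phase and use that value in the conductor-like model of toluene: eight pairs out of ten stay within 0.4 kcal/mol; of the 145 ranked pairs the ranking survives in 143; the 0.2 kcal/mol of a difference compares with 1.0 kcal/mol for a reaction energy on its own: at least double; agreement between the two settings is counted; the accuracy of the continuum model is a separate matter. For this pair the rule is off by 0.2 kcal/mol, a miss within the 0.4 kcal/mol that covers eight pairs in ten; and the isopropyl member keeps the lower reaction energy from the gas phase to the conductor-like model of toluene.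

How often such an estimate holds was counted on some computed cases of the class; for further cases it may hold less often.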